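Start with who sits where. The azide `N#Cc1ccc([N:2]=[N+:5]=[N-:8])cc1` carries its benzene ring on N2, and that ring has a cyano group at the position opposite. N5 is the middle atom of the chain and holds the formal plus charge; N8 is the free end and holds the formal minus charge. The alkene `CC(=O)[C:3](C)=[CH2:7]` has two different carbons at its double bond: C7 is a methylene end with two hydrogens on it, while C3 carries a methyl group and an acetyl group. The drawing puts the two molecules together like this: `N#Cc1ccc([N:2]=[N+:5]=[N-:8])cc1.CC(=O)[C:3](C)=[CH2:7]>>CC(=O)[C@@:3]1(C)[N:8]=[N:5][N:2](c2ccc(C#N)cc2)[CH2:7]1`.

As drawn, from left to right, this step is a 1,3-dipolar cycloaddition of an azide to an alkene.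

Read the bonds off the drawing. N2-C7 forms, so the carbon with two hydrogens ends up on the nitrogen that holds the benzene ring. N8-C3 forms, so the carbon with the methyl and acetyl groups ends up on the free end of the azide. C7-C3 drops to a single bond, and N2-N5 drops to a single bond as well. That closes a five-membered ring of N2, N5, N8, C3 and C7, and C3 becomes a ring carbon with four different neighbours. The cyano group and the acetyl group keep their bonds as drawn, and every atom of both molecules stays in the product. In the calculated transition state the reacting atoms form a ring of five atoms, and the carbonyl group on C3 is s-cis: its oxygen stands on the same side of its bond to C3 as the double bond C7-C3.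

Now the energies and the bond orders. What follows is electronic energy at B3LYP-D3(BJ)/def2-SVP in the gas phase, with each barrier counted from the complex of the two partners, wherever nothing else is named. As for the bonds, the charges are IAO charges and the bond orders are of Wiberg's kind, in the IAO basis.

The two distances to keep an eye on are N2-C7 and N8-C3. At 25% of the stretch of the path in which the bonds change, the electronic energy at B3LYP-D3(BJ)/def2-SVP in the gas phase is 16.3 kcal/mol above the complex of the two partners, with N2-C7 at 2.27 Å (bond order 0.18), N8-C3 at 2.45 Å (0.13).

Where does the transition state lie? The transition state lies at 43% of the stretch of the path in which the bonds change.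

How high is it? The calculation finds an 18.7 kcal/mol barrier above the complex of the two partners, in electronic energy at B3LYP-D3(BJ)/def2-SVP in the gas phase. Beside that stands a 22.7 kcal/mol barrier above the complex of the two partners, in electronic energy at ωB97M-V/def2-TZVP//B3LYP-D3(BJ)/def2-SVP in the gas phase.

How much of the bond change has happened at that transition state? The two forming bonds have made 33% of their change in bond order at the transition state, on average: by that measure (under 40% early, over 60% late) it is early; where it lies on the way, in per cent of the stretch, is another measure. Along the path the bonds change in one stage.

Beyond the transition state, the pairs to measure again are N2-C7 and N8-C3. At 74% of the stretch of the path in which the bonds change, the electronic energy at B3LYP-D3(BJ)/def2-SVP in the gas phase is 6.8 kcal/mol above the complex of the two partners, with N2-C7 at 1.75 Å (bond order 0.75), N8-C3 at 1.90 Å (0.66).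

At 74% of that stretch the path is not yet at its end: the energy there lies 28.1 kcal/mol above the minimum at the product end of the path. The step has a reaction energy of -21.3 kcal/mol between the minima at the two ends of the path, in electronic energy at B3LYP-D3(BJ)/def2-SVP in the gas phase.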